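Looking at `CC(=O)N[C@@H]1C[C@@H:4]2[C:7](=O)[O:5][C@H:2]1[CH:3]=[CH:6]2>>O=[C:7]=[O:5].CC(=O)N[C@@H]1C[CH:4]=[CH:6][CH:3]=[CH:2]1`, the forecaster thought of the bridge of the bicycle leaving as carbon dioxide. The step drawn here, read from left to right, is a retro-Diels-Alder loss of carbon dioxide from the bicyclic adduct of a 2-pyrone and an alkene.

The reactant contains a six-membered carbocycle with a methylene group and a carbon bearing the acetamido group. The remaining atoms of that ring are C2, C3, C6 and C4. Between C3 and C6 stands the ring's double bond. The lactone bridge runs from C4 through the carbonyl carbon C7 and the oxygen O5 to C2. C2 and C4 are the two bridgeheads. Two bonds break, C4-C7 and C2-O5. C4-C6 and C3-C2 each rise to a double bond, C6-C3 drops to a single bond, and O5-C7 rises to a double bond in the departing carbon dioxide. What remains of the ring is a conjugated cyclohexadiene that keeps the acetamido group on its saturated carbon.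

From these structures the forecaster reasoned that the loss of carbon dioxide would need heat and would not run spontaneously. The forecaster inferred a barrier from that need for heat. The acetamido group should exert at most a weak inductive effect from its saturated carbon outside the reacting array. The forecaster assumed that group to be neutral for the barrier. For the transition state, the forecaster expected the two breaking bonds to stretch by different amounts. The polar bond C2-O5 was thought to be the weaker one and should be noticeably stretched short of breaking. The forecaster argued that carbon-carbon bonds would have to stretch further before bonding was lost, and that C4-C7 should be the longer of the two. The forecaster pictured a large driving force from the release of carbon dioxide and the gain of conjugation. The forecaster concluded that the transition state would be central, with residual bonding still present.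

Now to the computed structures. The optimised bicycle has C4-C7 measuring 1.53 Å at the reactant end of the path and C2-O5 measuring 1.46 Å. The path from there crosses a saddle point with a single imaginary frequency of 446i cm-1, and the path has a single stage. The optimised saddle point has C4-C7 measuring 1.74 Å at the transition state. The forecast of 2.25 Å for C4-C7 turned out 0.51 Å too long. Across the bridge, the same structure has C2-O5 measuring 2.24 Å. The forecast of 2.10 Å for C2-O5 turned out 0.14 Å too short, which counts as a hit.

Lengths alone leave open how far each bond has travelled. By bond order is meant the Wiberg bond order in the IAO basis, by charge the IAO charge, at B3LYP-D3(BJ)/def2-SVP. On this measure, the bond order of C4-C7 at the transition state, 0.64, is larger than that of C2-O5, 0.25. Within the carbon skeleton the calculation shows a bond order of 1.23 for C4-C6 at the transition state, a bond order of 1.43 for C3-C2 and a bond order of 1.46 for C6-C3. The carbon-oxygen bond of the departing unit has a bond order of 1.46 for O5-C7. Expressed as progress, C4-C7 stands at 32% of its change in bond order, and C2-O5 stands at 72% of its change in bond order. On average the two breaking bonds stand at 52% of their change in bond order, with a synchronicity of 0.62 at the transition state. On position, the blind forecast that the transition state would be central holds: the saddle point is central. Along the path C4-C7 lags behind C2-O5.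

The motion at the saddle point divides between the two breaking bonds. Of the stretching of the two breaking bonds in the imaginary mode, C4-C7 makes up 55%, and of the stretching of the two breaking bonds in the imaginary mode, C2-O5 makes up 45%. The charges complete the description of the bridge. The computed values include O5 with a charge of -0.35 e at the reactant end of the path and O5 with a charge of -0.48 e at the transition state. For the carbonyl carbon they are C7 with a charge of 0.51 e at the reactant end of the path and C7 with a charge of 0.52 e at the transition state.

Energies remain. For these, unless something else is named, barriers are counted from the minimum at the reactant end of the path and given in electronic energy, in the gas phase, at ωB97M-V/def2-TZVP//B3LYP-D3(BJ)/def2-SVP. The step as a whole comes to a -6.0 kcal/mol reaction energy at ωB97M-V/def2-TZVP//B3LYP-D3(BJ)/def2-SVP in the gas phase, in electronic energy, between the minima at the two ends of the path. The height of the pass is the remaining question. The method that supplied the geometries gives a 29.1 kcal/mol barrier at B3LYP-D3(BJ)/def2-SVP in the gas phase, in electronic energy, above the minimum at the reactant end of the path. Continuum media come in next. The barrier, counted from the minimum at the reactant end of the path, falls by 1.5 kcal/mol on the way from the gas phase into a conductor-like polarizable continuum model of acetonitrile, at B3LYP-D3(BJ)/def2-SVP, in electronic energy. The barrier, counted from the minimum at the reactant end of the path, moves by 0.8 kcal/mol on the way from the gas phase into a conductor-like polarizable continuum model of toluene, at B3LYP-D3(BJ)/def2-SVP, in electronic energy: the two values count as about the same. Back in the gas phase, the next estimate is a 34.3 kcal/mol barrier at PBE0-D3(BJ)/def2-SVP//B3LYP-D3(BJ)/def2-SVP in the gas phase, in electronic energy, above the minimum at the reactant end of the path. Then comes a 33.7 kcal/mol barrier at ωB97X-D/6-311+G(d,p)//B3LYP-D3(BJ)/def2-SVP in the gas phase, in electronic energy, above the minimum at the reactant end of the path. A further estimate is a 36.8 kcal/mol barrier at M06-2X/6-311+G(d,p)//B3LYP-D3(BJ)/def2-SVP in the gas phase, in electronic energy, above the minimum at the reactant end of the path. Last comes a 36.5 kcal/mol barrier at ωB97M-V/def2-TZVP//B3LYP-D3(BJ)/def2-SVP in the gas phase, in electronic energy, above the minimum at the reactant end of the path. The blind forecast of 32.0 kcal/mol for the barrier in electronic energy above the minimum at the reactant end of the path at ωB97M-V/def2-TZVP//B3LYP-D3(BJ)/def2-SVP in the gas phase turned out 4.5 kcal/mol too low.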